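In the reaction as drawn, `COC(OC)[n:5]1[n:3][c:2](-c2ccccc2)[o:9][c:1]1=O>>COC(OC)[N-:5][N+:3]#[C:2]c1ccccc1.O=[C:1]=[O:9]`, a phenyl group sits on C2, a dimethoxymethyl group on N5 and a carbonyl oxygen on C1.

The step drawn here, read from left to right, is a loss of carbon dioxide from a 1,3,4-oxadiazol-2(3H)-one to a nitrile imine.

What is the reactant? It is one neutral molecule, a five-membered ring built from two nitrogens, two carbons and one oxygen, with the two nitrogens bonded to each other and the oxygen between the two carbons. O9 carries a single bond to C1 and a single bond to C2, and C1 is also bonded to N5.

Which bonds are gone on the product side? Two: C2-O9 breaks and N5-C1 breaks. With both broken the ring is gone, and two fragments stand apart: one holds N5, N3 and C2, the other holds C1, O9 and the carbonyl oxygen.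

Which bonds are new? No bond forms between atoms that were apart in the reactant. The change lies in bonds already present: C1-O9 rises to a double bond, and C2-N3, double in the ring, is drawn as a triple bond on the product side.

What are the two products? C1 ends as the central carbon of carbon dioxide, `O=[C:1]=[O:9]`, with a double bond to O9 and a double bond to the former carbonyl oxygen. The other product is the nitrile imine `COC([N-:5][N+:3]#[C:2]c1ccccc1)OC`. Its core is the open chain of C2, N3 and N5, with a formal positive charge on N3 and a formal negative charge on N5; the molecule as a whole is neutral.

For both reaction energies the reactant side's energy is taken off the product side's: a difference between the separate, relaxed molecules of the two sides; energies, geometries and harmonic frequencies alike come from B3LYP-D3(BJ)/def2-SVP, gas phase; throughout this class one molecule becomes two; each species counts as an ideal gas at 1 atm, 298.15 K. This step's reaction energy: 45.4 kcal/mol in electronic energy, 29.5 kcal/mol in free energy; the correction is -15.9 kcal/mol. -13.3 kcal/mol is the entropy term by itself: splitting one molecule into two trades vibration for translation and rotation; zero-point energy and thermal enthalpy make up the other -2.6 kcal/mol of the correction. Taking every class together, over 8,144 computed steps in which one molecule becomes two, none larger than 24 non-hydrogen atoms, the corrections have their median at -15.1 kcal/mol; -17.1 kcal/mol to -13.3 kcal/mol holds four in five; where no class is known, take 15.1 kcal/mol off the electronic reaction energy and keep a margin of 2.0 kcal/mol. The margin is too narrow for some kinds of splitting, though, which take off about 18 kcal/mol. For the 111 steps counted in this class alone the correction has a median of -16.4 kcal/mol and spans -16.9 kcal/mol to -15.7 kcal/mol in four cases of five; this step's own correction lies inside that range. To estimate the reaction energy in free energy of a further step of this class, take 16.4 kcal/mol off its electronic reaction energy and allow 0.7 kcal/mol, that range's farthest reach from its median; a margin here is on the correction alone, not on the reaction energy's own accuracy. For this step the coarser estimate is 30.3 kcal/mol, the computed value 29.5 kcal/mol: 0.8 kcal/mol away, inside the coarser rule's margin of 2.0 kcal/mol. With the class known, 45.4 kcal/mol less 16.4 kcal/mol comes to 29.0 kcal/mol, which leaves 0.5 kcal/mol to the computed 29.5 kcal/mol, inside the class's margin of 0.7 kcal/mol; here the class's rule comes nearer.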